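An acetyl group on one nitrogen, methyl groups on two others, and a methoxy group and a methyl group on the two alkene carbons: these sit at the reacting atoms in `CC(=O)[N-:5]/[N+:4](C)=[N:8]/C.CO/[CH:6]=[CH:9]/C>>CO[C@H:6]1[N:8](C)[N:4](C)[N:5](C(C)=O)[C@@H:9]1C`. As drawn, from left to right, this step is a 1,3-dipolar cycloaddition of an azimine to an alkene.

The azimine `CC(=O)[N-:5]/[N+:4](C)=[N:8]/C` is a chain of three nitrogens. N5 at one end carries the acetyl group and the formal negative charge, with the carbonyl carbon attached directly to it. N4 in the middle carries a methyl group and the formal positive charge. N8 at the other end carries a methyl group of its own and is joined to N4 by a double bond. The alkene `CO/[CH:6]=[CH:9]/C` has the methoxy group on C6 and the methyl group on C9, trans to each other across the double bond, and each of these two carbons also carries one hydrogen.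

As drawn, the ends of the two molecules pair up in one particular way: the methyl-bearing nitrogen N8 meets the methoxy-bearing carbon C6, and the acetyl-bearing nitrogen N5 meets the methyl-bearing carbon C9. N8-C6 forms, and N5-C9 forms. N8-N4 drops to a single bond, and C6-C9 drops to a single bond.

The product `CO[C@@H:6]1[C@@H:9](C)[N:5](C(C)=O)[N:4](C)[N:8]1C` has a new saturated five-membered ring of three nitrogens and two carbons, and it carries no formal charges. C6 and C9 are now stereocentres, C6 bearing the methoxy group and C9 the methyl group, each with its hydrogen, while N5 keeps the acetyl group and N4 and N8 keep their methyl groups.

The geometries come from B3LYP-D3(BJ)/def2-SVP; the barriers, electronic energies in the gas phase, count from the separated molecules. This step's numbers are for its exo transition state, which lies above the endo one. Endo and exo go by the alkene's methyl group here, and not by its ether group. This step's barrier is 9.1 kcal/mol at B3LYP-D3(BJ)/def2-SVP and 15.6 kcal/mol at B3LYP-D3(BJ)/def2-TZVP: it moves by +6.5 kcal/mol. In its class, 154 steps computed alike, the same change comes to +6.4 kcal/mol in the median and to between +4.5 kcal/mol and +7.8 kcal/mol in eight of ten: this step lies inside that span. What to allow for on a next step of this class computed alike: 1.9 kcal/mol around the barrier at B3LYP-D3(BJ)/def2-SVP with the class's median added, as in eight of ten or more of these steps. On this step itself 9.1 kcal/mol with the median added gives 15.5 kcal/mol, 0.1 kcal/mol from the 15.6 kcal/mol at B3LYP-D3(BJ)/def2-TZVP: within that allowance.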